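A: Start with what is drawn. The reactant `C[N:1]1C[CH:5]=[N:4]N[C:2]1=O` is a six-membered ring. N1 carries a methyl group and sits between a ring methylene and the carbonyl carbon C2. C5 is the carbon of the carbon-nitrogen double bond to N4, and it is joined to that same methylene. N4 is bonded to a ring nitrogen bearing hydrogen, which in turn is bonded to C2.

B: And the product?

A: The product `C[N:1]1C[C@H:5]1[N:4]1N[C:2]1=O` holds two three-membered rings joined through the C5-N4 link. One ring is made of N1, the methylene carbon and C5. The other is made of C2, N4 and the nitrogen bearing hydrogen, with the carbonyl oxygen still on C2.

B: So which bonds must change?

A: N1-C5 forms. C2-N4 forms. N1-C2 breaks. C5-N4 drops to a single bond. The four reacting atoms make a ring of four in the transition state.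

B: What would one expect from the structures alone?

A: The forecaster reasoned that the lone pair on N1 could reach for C5 while the amide bond stayed essentially intact. It reasoned that the amide bond would weaken only once N1 was committed to C5, and that N4 would then capture the carbonyl carbon. The forecaster expected a first phase of nitrogen attack and a second phase of cleavage and recapture through one saddle point. The forecaster thought the product should lie high above the reactant, so that the transition state should sit late. It also expected a very large barrier.

B: Then fix the conventions and walk the path.

A: For the energies, what follows is electronic energy at B3LYP-D3(BJ)/def2-SVP in the gas phase wherever nothing else is named, with each barrier counted from the minimum at the reactant end of the path. For the bonds, charges are IAO charges and bond orders are Wiberg bond orders in the IAO basis.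

B: Where do the four atoms stand near the reactant end?

A: Look at the N1 to C5 distance and at the amide bond: at 3% of the stretch of the path in which the bonds change the electronic energy at B3LYP-D3(BJ)/def2-SVP in the gas phase is 56.9 kcal/mol above the minimum at the reactant end of the path, with N1-C5 at 1.93 Å (bond order 0.13), C2-N4 at 2.14 Å (0.02), N1-C2 at 1.44 Å (1.06).

B: Now the top of the path. How high is it?

A: The calculation gives a barrier of 105.5 kcal/mol in electronic energy above the minimum at the reactant end of the path at B3LYP-D3(BJ)/def2-SVP in the gas phase. With the second functional on the same geometry it gives a barrier of 98.0 kcal/mol in electronic energy above the minimum at the reactant end of the path at ωB97M-V/def2-TZVP//B3LYP-D3(BJ)/def2-SVP in the gas phase.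

B: And against the estimate?

A: On the height, the blind forecast of 65.0 kcal/mol for the barrier in electronic energy above the minimum at the reactant end of the path at B3LYP-D3(BJ)/def2-SVP in the gas phase came out 40.5 kcal/mol too low.

B: Where along the bond changes does that saddle point sit?

A: By the calculation, the transition state lies at 50% of the stretch of the path in which the bonds change. On its position, the blind forecast that the transition state would be late does not hold: judged by how far the bond changes have come, the transition state is central.

B: Which bond is further on at that point?

A: The calculation finds that N1-C5 is further along than N1-C2 at the transition state, and at the transition state, C2-N4 is less advanced than N1-C5.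

B: And the sequence over the whole path?

A: On the sequence, the blind forecast that N1-C5 would change before N1-C2 along the path holds: along the path N1-C2 lags behind N1-C5. For the two bonds at the carbonyl carbon, along the path N1-C2 and C2-N4 change together.

B: Does that amount to separate phases?

A: On the shape of the path, the blind forecast that the path would run in two stages does not hold: along the path the bonds change in one stage.

B: Past the saddle point, what remains to look at?

A: The closing of the ring at C2 and what remains of the old amide bond: at 76% of the stretch of the path in which the bonds change the electronic energy at B3LYP-D3(BJ)/def2-SVP in the gas phase is 98.5 kcal/mol above the minimum at the reactant end of the path, with N1-C5 at 1.45 Å (bond order 0.93), C2-N4 at 1.50 Å (0.81), N1-C2 at 1.96 Å (0.29).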